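Start with what is drawn. The ketene `O=[C:5]=[CH:9]Br` has a bromine and a hydrogen on its end carbon C9, and its central carbon C5 holds the carbonyl oxygen. The aldehyde `COC(C[CH:1]=[O:4])OC` has its carbon C1 double-bonded to O4, with a hydrogen on C1 and a methylene next to it. That methylene leads on to a carbon with a hydrogen and two methoxy groups, and none of these groups takes part in any bond change.

Put the two molecules together as `O=[C:5]=[CH:9]Br.COC(C[CH:1]=[O:4])OC>>COC(C[C@@H:1]1[C@@H:9](Br)[C:5](=O)[O:4]1)OC`. C9-C1 forms and C5-O4 forms, while C9-C5 and C1-O4 each drop to a single bond. The product is a four-membered lactone. C5 keeps its carbonyl oxygen, O4 becomes the ring oxygen, and C1 and C9 become the two ring carbons that carry the substituents. Each of these two carbons ends up with four different groups, and that is where the two products can differ. Both paths make the same bonds. They go by different names: the trans lactone path leads to `COC(C[C@H]1OC(=O)[C@@H]1Br)OC` and the cis lactone path leads to `COC(C[C@H]1OC(=O)[C@H]1Br)OC`.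

From these structures alone the forecaster pictured a crossed approach of the two molecules. It reasoned that this approach would keep the bromine and the chain from eclipsing, and that the cis approach would pay a small penalty for their meeting. The forecaster argued that the cis approach would hold the bromine near the aldehyde oxygen and would lay the chain over the flat ketene carbonyl. The forecaster thought that the trans approach would push the chain past the bromine as C9 and C1 close up, and that this twist would have to be paid for. It judged that the difference between the paths would be tied to a single atom on the ketene and a flexible chain on the aldehyde. The forecaster expected that the cis lactone path would have the lower barrier by a limited margin.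

Unless something else is named, an energy here is an electronic energy at ωB97M-V/def2-TZVP on geometries from B3LYP-D3(BJ)/def2-SVP in the gas phase, and a barrier is counted from the separated molecules. The blind forecast that the cis lactone path would have the lower barrier does not hold: the barrier in electronic energy above the separated molecules at ωB97M-V/def2-TZVP//B3LYP-D3(BJ)/def2-SVP in the gas phase on the cis lactone path, 18.9 kcal/mol, is higher than that on the trans lactone path, 16.3 kcal/mol. The trans lactone path is favoured over the cis lactone path, of the paths computed. Between the two saddle points, the barrier in electronic energy above the separated molecules at ωB97M-V/def2-TZVP//B3LYP-D3(BJ)/def2-SVP in the gas phase of the cis lactone path lies 2.6 kcal/mol above that of the trans lactone path. Now the size of that gap. The blind forecast of 1.5 kcal/mol for the gap by which the cis lactone path would lie below the other, both barriers taken in electronic energy above the separated molecules at ωB97M-V/def2-TZVP//B3LYP-D3(BJ)/def2-SVP in the gas phase, came out 4.1 kcal/mol too large.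

Next, what the two saddle points look like. The optimised structure on the first path shows 2.33 Å for C9-C1 and 1.75 Å for C5-O4 at the transition state of the trans lactone path. The cis lactone path then has 2.26 Å for C9-C1 and 1.83 Å for C5-O4 at the transition state of the cis lactone path. The bond orders are of Wiberg's kind, in the IAO basis, at B3LYP-D3(BJ)/def2-SVP. The transition state is early in both paths. How far have the forming bonds come, and how evenly? As for how far, the mean share of their change in bond order that the two forming bonds have made at the transition state of the trans lactone path, 37%, and that at the transition state of the cis lactone path, 34%, are about the same. As for how evenly, the synchronicity at the transition state of the cis lactone path, 0.92, is larger than that at the transition state of the trans lactone path, 0.79.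

At the product end, the reaction energy in electronic energy between the separate, relaxed molecules of the two sides at ωB97M-V/def2-TZVP//B3LYP-D3(BJ)/def2-SVP in the gas phase on the cis lactone path, -36.9 kcal/mol, is higher than that on the trans lactone path, -38.6 kcal/mol. For comparison, the barrier in electronic energy above the separated molecules at B3LYP-D3(BJ)/def2-SVP in the gas phase on the trans lactone path, 10.8 kcal/mol, is lower than that on the cis lactone path, 15.2 kcal/mol.

And the C9-C1 distance at the transition state: does it go along with the barrier here?

In this pair the lower barrier in electronic energy above the separated molecules at ωB97M-V/def2-TZVP//B3LYP-D3(BJ)/def2-SVP in the gas phase goes with the longer C9-C1 distance at the transition state.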